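`[H]/[N:5]=[CH:1]\C.C=[C:4](C)[CH:8](C)[OH:6]`

The ring of atoms in which the bonds change has six members at the saddle point, C4, C1, N5, H6, O6 and C8 taken in turn, and the reaction is drawn as `[H]/[N:5]=[CH:1]\C.C=[C:4](C)[CH:8](C)[OH:6]>>C[CH:8]=[O:6].C=[C:4](C)[CH:1](C)[NH2:5]`. A carbon-carbon bond forms, a hydrogen-nitrogen bond forms, a carbon-carbon bond breaks, a hydrogen-oxygen bond breaks, a carbon-oxygen single bond becomes a double bond and a carbon-nitrogen double bond becomes a single bond: this pattern the step shares with the other members of its class, steps that start from two molecules, all from a public data set, all recomputed at one level. The class takes in which changing bonds share an atom and leaves out all else in a structure; in size the members go up to 10 non-hydrogen atoms. The imine `[H]/[N:5]=[CH:1]\C` is a two-carbon molecule: C1 bears a hydrogen and a methyl group and stands double-bonded to N5, which carries one hydrogen. The alcohol `C=[C:4](C)[CH:8](C)[OH:6]` has its hydroxyl oxygen O6 on C8, and H6 is the hydroxyl hydrogen. C8 also bears a methyl group and a hydrogen, and its remaining bond runs to C4. C4 is an alkene carbon that bears a methyl group and a double-bonded methylene end. No atom of either molecule carries a formal charge as drawn. In the alcohol, C8-C4 breaks and O6-H6 breaks, while C8-O6 rises to a double bond. At the imine, C4-C1 forms, H6-N5 forms and C1-N5 drops to a single bond. The products are acetaldehyde, `C[CH:8]=[O:6]`, and the amine `C=[C:4](C)[CH:1](C)[NH2:5]`, whose carbon C1 now bears the alkene carbon C4 and whose nitrogen N5 now bears two hydrogens, the former H6 among them. Measured from the separated molecules, the two barriers share one level, B3LYP-D3(BJ)/def2-SVP, which also gave geometries and harmonic frequencies; each gas counts as ideal, 1 atm, 298.15 K; in this class two molecules meet at the saddle point. From electronic to Gibbs free energy a barrier adds three changes: zero-point energy, thermal enthalpy, and entropy times minus the temperature. This step's barrier: 40.5 kcal/mol in electronic energy, 52.5 kcal/mol in free energy; the correction is +12.0 kcal/mol. By itself the entropy term is +13.3 kcal/mol: two molecules that moved freely are one unit at the saddle point, and that motion is now vibration. Four in five of 129 counted steps of the class show a correction from +9.9 kcal/mol to +12.4 kcal/mol, median +11.1 kcal/mol; this step's correction lies inside that range. For a further step of the class: its electronic barrier plus 11.1 kcal/mol, margin 1.3 kcal/mol: enough in at least four of five counted steps. Here: 40.5 kcal/mol plus 11.1 kcal/mol makes 51.6 kcal/mol, against 52.5 kcal/mol computed: 0.9 kcal/mol apart, inside the margin. B3LYP-D3(BJ)/def2-SVP puts this step's electronic barrier too low: on the same geometries ωB97M-V/def2-TZVP gives 51.6 kcal/mol.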